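`Br/[CH:5]=[CH:1]/[CH:6]=[CH2:7].CN(C)C(=O)C[CH:2]=[O:4]`

Six atoms make up the ring in which the bonds change, C7, C6, C1, C5, O4 and C2, and the dimethylcarbamoyl member draws them out: `Br/[CH:5]=[CH:1]/[CH:6]=[CH2:7].CN(C)C(=O)C[CH:2]=[O:4]>>CN(C)C(=O)C[C@@H:2]1[CH2:7][CH:6]=[CH:1][C@H:5](Br)[O:4]1`. Two new bonds close the ring, C7-C2 and C5-O4. C2-O4 drops to a single bond, as do C7-C6 and C1-C5, while C6-C1 rises to a double bond. In both members the calculation has an endo transition state.

The 2-furyl member keeps the diene `Br/[CH:5]=[CH:1]/[CH:6]=[CH2:7]` and brings the aldehyde `c1coc(C[CH:2]=[O:4])c1` in place of `CN(C)C(=O)C[CH:2]=[O:4]`. The one change is the group on the methylene carbon beside C2: dimethylcarbamoyl in one member, 2-furyl in the other. That group stands on an atom outside the ring, one carbon removed from C2, an atom that gains a bond. Three questions are open. How high is the barrier with each group? Which of the two new bonds has come further in each member? Where does each step end?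

Here the level is ωB97M-V/def2-TZVP//B3LYP-D3(BJ)/def2-SVP in the gas phase, energies are told in electronic energy and a barrier is measured from the separated molecules, save where something else is named. In the calculation, from the dimethylcarbamoyl member to the 2-furyl member the barrier in electronic energy above the separated molecules at ωB97M-V/def2-TZVP//B3LYP-D3(BJ)/def2-SVP in the gas phase goes down by 1.5 kcal/mol, from 23.9 kcal/mol to 22.4 kcal/mol.

The group stands beside C2. The next bonds to ask about are C7-C2, the bond that C2 gains, and then C5-O4. The bond orders are of Wiberg's kind, in the IAO basis and the charges are IAO charges, at B3LYP-D3(BJ)/def2-SVP. C7-C2 is further along than C5-O4 at the transition state of the dimethylcarbamoyl member, and at the transition state of the 2-furyl member, C5-O4 is less advanced than C7-C2. How far along the path does the saddle point lie? The transition state is early in both members. What of the bond changes as a whole, and of the charges on the reacting atoms? The two members are about the same in the mean share of their change in bond order that the two forming bonds have made, the charge on C7, the charge on C5, the charge on C2, the charge on O4 and the synchronicity, all at the transition state.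

As for where the step ends, the reaction energy in electronic energy between the separate, relaxed molecules of the two sides at ωB97M-V/def2-TZVP//B3LYP-D3(BJ)/def2-SVP in the gas phase for the dimethylcarbamoyl member, -33.5 kcal/mol, and that for the 2-furyl member, -32.9 kcal/mol, are about the same. The geometries carry barriers of their own, and the barrier in electronic energy above the separated molecules at B3LYP-D3(BJ)/def2-SVP in the gas phase for the dimethylcarbamoyl member, 18.8 kcal/mol, is higher than that for the 2-furyl member, 16.8 kcal/mol.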